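`O=c1o[cH:8][cH:5][cH:6][cH:3]1.Cc1ccc([CH:2]=[CH2:1])cc1>>Cc1ccc([C@H:2]2[C@@H:3]3C(=O)O[C@@H:8]([CH:5]=[CH:6]3)[CH2:1]2)cc1`

`O=c1o[cH:8][cH:5][cH:6][cH:3]1.CS[CH:2]=[CH2:1]>>CS[C@H:2]1[C@@H:3]2C(=O)O[C@@H:8]([CH:5]=[CH:6]2)[CH2:1]1`

The pair shown is made of two reactions of a single class: each time, from left to right as drawn, a Diels-Alder reaction of a 2-pyrone with an alkene.

Notes to self. Both reactions start from the same pyrone. In it the ring oxygen stands between the carbonyl carbon and C8, and from the carbonyl carbon the ring runs through C3, C6 and C5 to C8. The partner is an alkene each time, with C1 as its methylene end and C2 as the carbon that bears a group. So the left-hand side of the 4-methylphenyl member is the pyrone and the alkene with a 4-methylphenyl group on C2, and the left-hand side of the methylthio member is the pyrone and the alkene with a methylthio group on C2.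

The right-hand side is one bridged bicyclic molecule in each member. C3 and C8 are its bridgeheads, linked by three bridges: the carbonyl carbon with the ring oxygen, C6 with C5, and C2 with C1.

The bond changes are the same in both members. C3-C2 forms and C8-C1 forms. As drawn, no bond breaks outright. C3-C6, C5-C8 and C2-C1 each drop to a single bond, and C6-C5 rises to a double bond.

The one changed group is the one on C2. The 4-methylphenyl member attaches it through a ring carbon, the methylthio member through sulfur. It sits directly on an atom whose bonds change, on both sides: on an alkene carbon on the left, and on the right on a ring carbon bonded to C1 and C3.

Both reaction energies are defined alike: the difference between the separate, relaxed molecules of the two sides, with the left-hand side subtracted; only the level changes; the reaction energies stay electronic and in the gas phase; two reaction energies within 1.0 kcal/mol of each other are too close to call; otherwise the more negative one is named as the lower; the structures of reactants and products were optimised once, at B3LYP-D3(BJ)/def2-SVP, and both levels use them.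

The 4-methylphenyl member has a reaction energy of -23.3 kcal/mol at B3LYP-D3(BJ)/def2-SVP, the methylthio member one of -26.0 kcal/mol, so that the methylthio member lies 2.7 kcal/mol lower.

Taken at B3LYP-D3(BJ)/def2-TZVP, the reaction energy is -17.3 kcal/mol in the 4-methylphenyl member's case and -19.6 kcal/mol in the methylthio member's; the two differ by 2.3 kcal/mol, with the methylthio member the lower.

The difference, the methylthio member's reaction energy less the 4-methylphenyl member's, is what a formal exchange would cost or give: the methylthio member's reaction forwards together with the 4-methylphenyl member's backwards.

From B3LYP-D3(BJ)/def2-SVP to B3LYP-D3(BJ)/def2-TZVP, +6.0 kcal/mol is the shift of the 4-methylphenyl member's reaction energy and +6.4 kcal/mol that of the methylthio member's; the difference was -2.7 kcal/mol and becomes -2.3 kcal/mol: a change of 0.4 kcal/mol.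

From 123 reactions of this class 168 pairs were formed and counted: signs aside, the median is 6.5 kcal/mol for a reaction energy's shift and 0.4 kcal/mol for a difference's change, and 0.8 kcal/mol bounds the change in eight pairs out of ten; ranking is possible at B3LYP-D3(BJ)/def2-SVP for 118 pairs: at B3LYP-D3(BJ)/def2-TZVP the ranking comes out the same in 109, opposite in none, too close to call in 9; the pairs counted for the class include this pair.

Given a further pair from this class, estimate the difference at B3LYP-D3(BJ)/def2-TZVP by the one at B3LYP-D3(BJ)/def2-SVP; eight times out of ten the two lie within 0.8 kcal/mol; the lower member stays the lower in 109 of 118 pairs that can be ranked; single reaction energies are shifted at least twice as much, 6.5 kcal/mol against 0.4 kcal/mol in the median; the 0.8 kcal/mol reflects how the differences scatter, not how accurate either level is.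

This pair: a change of 0.4 kcal/mol in the difference, within the 0.8 kcal/mol that covers eight pairs in ten; at B3LYP-D3(BJ)/def2-SVP as at B3LYP-D3(BJ)/def2-TZVP, the lower reaction energy belongs to the methylthio member.

How often such an estimate holds was counted on some computed cases of the class; for further cases it may hold less often.

The reaction energies are better taken from ωB97M-V/def2-TZVP, which on the same geometries gives -29.1 kcal/mol for the 4-methylphenyl member and -30.6 kcal/mol for the methylthio member.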